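`CC[N:5]1CCCC1.C[CH2:2][F:4]`

Note to self, so I stop quoting one number for this step without saying which one. The bond to make is N5-C2 and the bond to break is C2-F4: `CC[N:5]1CCCC1.C[CH2:2][F:4]>>CC[N+:5]1([CH2:2]C)CCCC1.[F-:4]`.

As drawn, from left to right, this step is a Menshutkin reaction (an amine with an alkyl halide).

The amine `CC[N:5]1CCCC1` has a five-membered ring and an ethyl group. The other partner `C[CH2:2][F:4]` is a two-carbon chain with fluorine on C2. Two neutral molecules go in; out come a cation with the formal plus charge on N5, now bonded to four carbons, and a fluoride anion.

There is one saddle point between those two ends, and several numbers can be called its barrier. How high is it in bare electronic energy? Where does it stand as each further term comes in? From which starting point is it counted? And where does the step end?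

Barriers are counted from the separated molecules; the geometries were optimised in that medium too; unless something else is named they are given in electronic energy, in a conductor-like polarizable continuum model of acetonitrile, at ωB97M-V/def2-TZVP//B3LYP-D3(BJ)/ma-def2-SVP (with p functions on hydrogen). The bare figure for the saddle point is a barrier in electronic energy above the separated molecules at ωB97M-V/def2-TZVP//B3LYP-D3(BJ)/ma-def2-SVP (with p functions on hydrogen) in a conductor-like polarizable continuum model of acetonitrile that comes to 26.2 kcal/mol.

Now up the ladder of energy kinds. The next rung is a barrier in electronic energy with zero-point energy above the separated molecules at ωB97M-V/def2-TZVP//B3LYP-D3(BJ)/ma-def2-SVP (with p functions on hydrogen) in a conductor-like polarizable continuum model of acetonitrile that comes to 27.2 kcal/mol. After it stands a barrier in enthalpy above the separated molecules at ωB97M-V/def2-TZVP//B3LYP-D3(BJ)/ma-def2-SVP (with p functions on hydrogen) in a conductor-like polarizable continuum model of acetonitrile that comes to 27.1 kcal/mol.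

The free energy of activation is the free-energy difference between the saddle point and the starting state, the quantity that goes into the rate constant. The calculation arrives there at a barrier in free energy (harmonic, 1 atm) above the separated molecules at ωB97M-V/def2-TZVP//B3LYP-D3(BJ)/ma-def2-SVP (with p functions on hydrogen) in a conductor-like polarizable continuum model of acetonitrile that comes to 38.9 kcal/mol. The treatment of the low modes is the next rung, with a barrier in free energy (low modes after Grimme, 1 atm) above the separated molecules at ωB97M-V/def2-TZVP//B3LYP-D3(BJ)/ma-def2-SVP (with p functions on hydrogen) in a conductor-like polarizable continuum model of acetonitrile that comes to 39.5 kcal/mol.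

The standard state comes at the top of the ladder, with a barrier in free energy (harmonic, 1 M) above the separated molecules at ωB97M-V/def2-TZVP//B3LYP-D3(BJ)/ma-def2-SVP (with p functions on hydrogen) in a conductor-like polarizable continuum model of acetonitrile that comes to 37.0 kcal/mol. The other treatment of the low modes has, on this rung, a barrier in free energy (low modes after Grimme, 1 M) above the separated molecules at ωB97M-V/def2-TZVP//B3LYP-D3(BJ)/ma-def2-SVP (with p functions on hydrogen) in a conductor-like polarizable continuum model of acetonitrile that comes to 37.6 kcal/mol.

Every figure so far starts from the separated molecules. That is one place to start the count, and there is a second. From there the saddle point stands at a barrier in electronic energy above the complex of the two partners at ωB97M-V/def2-TZVP//B3LYP-D3(BJ)/ma-def2-SVP (with p functions on hydrogen) in a conductor-like polarizable continuum model of acetonitrile that comes to 26.9 kcal/mol. Its free-energy counterpart is a barrier in free energy (low modes after Grimme, 1 atm) above the complex of the two partners at ωB97M-V/def2-TZVP//B3LYP-D3(BJ)/ma-def2-SVP (with p functions on hydrogen) in a conductor-like polarizable continuum model of acetonitrile that comes to 29.1 kcal/mol.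

How far apart do the two zeros lie? Counted from the complex of the two partners the barrier in electronic energy at B3LYP-D3(BJ)/ma-def2-SVP (with p functions on hydrogen) in a conductor-like polarizable continuum model of acetonitrile is 1.6 kcal/mol higher than counted from the separated molecules. The depth of the complex is no sharp number here: in a double-zeta basis close partners borrow each other's basis functions, and that lowers both the complex and the transition state by a few kcal/mol against the separated molecules.

Last question: where does the step lead? The path ends on a reaction energy of 1.7 kcal/mol in electronic energy between the minima at the two ends of the path at ωB97M-V/def2-TZVP//B3LYP-D3(BJ)/ma-def2-SVP (with p functions on hydrogen) in a conductor-like polarizable continuum model of acetonitrile. The calculation also has a reaction energy of -8.1 kcal/mol in electronic energy between the minima at the two ends of the path at B3LYP-D3(BJ)/ma-def2-SVP (with p functions on hydrogen) in a conductor-like polarizable continuum model of acetonitrile. The def2-TZVP basis has no diffuse functions, and so puts the fluoride ion too high in energy. B3LYP-D3(BJ)/ma-def2-SVP has them, and is the better guide here: it gives this step an electronic reaction energy of -8.1 kcal/mol between the two ends of the path, which is downhill, not uphill.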